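Both paths start from the same two molecules and both end in a ring, and that shared ground comes first. One partner is `C/[N+:8]([CH2-:2])=[CH:4]/C`: a methylene end, C2, with a formal negative charge, then N8 with a formal positive charge and a methyl group, then a double bond from N8 to C4, which carries a second methyl group. The other partner is the terminal alkyne `CCOC[C:7]#[CH:9]`, where C9 carries hydrogen and C7 carries the ethoxymethyl group. When the two meet, C2 and C4 each take one carbon of the triple bond, and a ring of five atoms closes through N8. Each path makes two new carbon-carbon bonds. In both products C4-N8 is drawn single where the starting molecule has it double, and C7-C9 is drawn double where the alkyne has it triple.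

The fork lies in which carbon goes to which, since the alkyne can line up two ways. One way is `C/[N+:8]([CH2-:2])=[CH:4]/C.CCOC[C:7]#[CH:9]>>CCOC[C:7]1=[CH:9][CH2:2][N:8](C)[C@@H:4]1C`: C4-C7 and C2-C9 form, and the product is `CCOCC1=CCN(C)[C@@H]1C`. The other way is `C/[N+:8]([CH2-:2])=[CH:4]/C.CCOC[C:7]#[CH:9]>>CCOC[C:7]1=[CH:9][C@H:4](C)[N:8](C)[CH2:2]1`: C4-C9 and C2-C7 form, and the product is `CCOCC1=C[C@H](C)N(C)C1`.

For tracking the new bonds, bond orders are Wiberg bond orders in the IAO basis, at B3LYP-D3(BJ)/def2-SVP. Three questions are open. How far have the new bonds come at each transition state? What barrier does each path have? And what sets the two transition states apart?

Start with C4 meeting C7. The calculation finds C4-C7 at 2.52 Å and C2-C9 at 2.47 Å at the transition state of the substituted carbon at substituted carbon path. In terms of progress, C4-C7 has covered 17% of the way to its product bond order, and C2-C9 has covered 20% of the way to its product bond order.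

Now turn the alkyne round, with C4 meeting C9. The computed structure has C4-C9 at 2.47 Å and C2-C7 at 2.53 Å at the transition state of the substituted carbon at unsubstituted carbon path. Here C4-C9 has covered 19% of the way to its product bond order, and C2-C7 has covered 18% of the way to its product bond order.

Next comes the barrier on each path. Unless the sentence names something else, read every energy as electronic energy at ωB97M-V/def2-TZVP on geometries from B3LYP-D3(BJ)/def2-SVP in the gas phase and every barrier as measured from the separated molecules. On that footing, the barrier in electronic energy above the separated molecules at ωB97M-V/def2-TZVP//B3LYP-D3(BJ)/def2-SVP in the gas phase on the substituted carbon at substituted carbon path, 0.6 kcal/mol, and that on the substituted carbon at unsubstituted carbon path, -0.1 kcal/mol, are about the same. Side by side, the barrier in electronic energy above the separated molecules at ωB97M-V/def2-TZVP//B3LYP-D3(BJ)/def2-SVP in the gas phase of the substituted carbon at unsubstituted carbon path and that of the substituted carbon at substituted carbon path lie 0.7 kcal/mol apart, which counts as about the same. The substituted carbon at unsubstituted carbon path and the substituted carbon at substituted carbon path lie too close to name a winner.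

What, then, differs between the two transition states? Which new bond is the tighter on each path? C4-C7 at the transition state of the substituted carbon at substituted carbon path, 2.52 Å, is longer than C2-C9, 2.47 Å, and C4-C9 at the transition state of the substituted carbon at unsubstituted carbon path, 2.47 Å, is shorter than C2-C7, 2.53 Å. Does either new bond run ahead of its partner in progress? C2-C9 and C4-C7 are about equally far along at the transition state of the substituted carbon at substituted carbon path, and C4-C9 and C2-C7 are about equally far along at the transition state of the substituted carbon at unsubstituted carbon path. And where along the way does the saddle point sit? The transition state is early in both paths.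

Past the saddle point, each ring closes to its product. For the two products, the reaction energy in electronic energy between the separate, relaxed molecules of the two sides at ωB97M-V/def2-TZVP//B3LYP-D3(BJ)/def2-SVP in the gas phase on the substituted carbon at substituted carbon path, -86.2 kcal/mol, and that on the substituted carbon at unsubstituted carbon path, -86.4 kcal/mol, are about the same. Last, for a second reading of the same two barriers, the barrier in electronic energy above the separated molecules at B3LYP-D3(BJ)/def2-SVP in the gas phase on the substituted carbon at substituted carbon path, -2.2 kcal/mol, and that on the substituted carbon at unsubstituted carbon path, -2.7 kcal/mol, are about the same.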